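The groups at the reacting atoms can be read off the reaction as drawn, `C1CC1[N+:4](=[CH2:8])[O-:2].NC(=O)[CH:3]=[CH2:5]>>NC(=O)[C@H:3]1[CH2:8][N:4](C2CC2)[O:2][CH2:5]1`: a cyclopropyl group sits on N4 of one molecule, and a primary amide group sits on C3 of the other. The step drawn here, read from left to right, is a 1,3-dipolar cycloaddition of a nitrone to an alkene. In the nitrone, N4 carries the formal positive charge and the three-membered cyclopropyl ring. It is double-bonded to C8 and single-bonded to O2, which carries the formal negative charge. C8 is a methylene end, with two hydrogens and no other substituent. The alkene is acrylamide, whose double bond joins C3 and C5. C3 carries one hydrogen and the carbonyl carbon of the amide group, whose nitrogen bears two hydrogens, and C5 is a terminal methylene. No bond of the cyclopropyl ring or of the amide group changes as drawn. Two bonds form: C8-C3, which joins the methylene end of the nitrone to the amide-bearing carbon, and O2-C5, which joins the oxygen to the terminal methylene. C8-N4 drops to a single bond, and C3-C5 drops to a single bond. The product holds a new five-membered ring with N4 and O2 adjacent in it. The formal charges are gone, N4 is a neutral nitrogen that bears the cyclopropyl group, and C3 is a stereocentre that bears the amide group. The transition state is exo, with the amide carbonyl group s-trans to the C3-C5 double bond, and at the saddle point the reacting atoms form a ring of five atoms. Counted from the separated molecules: electronic energies, gas phase, geometries from B3LYP-D3(BJ)/def2-SVP throughout. At B3LYP-D3(BJ)/def2-SVP this step's barrier is 6.4 kcal/mol, at B3LYP-D3(BJ)/def2-TZVP 10.5 kcal/mol: a move by +4.1 kcal/mol. That move has a median of +5.5 kcal/mol in its class (299 steps computed alike) and runs from +4.3 kcal/mol to +6.6 kcal/mol in eight of ten: this step lies under the lower end of that span. A next step of this class computed alike: its barrier at B3LYP-D3(BJ)/def2-SVP plus the class's median, give or take 1.2 kcal/mol, is what to expect at B3LYP-D3(BJ)/def2-TZVP: it held in eight of ten or more of these steps. On this step itself 6.4 kcal/mol with the median added gives 11.9 kcal/mol, 1.4 kcal/mol from the 10.5 kcal/mol at B3LYP-D3(BJ)/def2-TZVP: outside that allowance.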